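Notes to self on one step. The groups on the reacting atoms come straight off the drawing: `COC(=O)[N-:5]/[N+:3](C)=[N:1]/C.c1coc([C:9]#[CH:7])c1>>COC(=O)[N:5]1[N:3](C)[N:1](C)[C:9](c2ccco2)=[CH:7]1`. As drawn, from left to right, this step is a 1,3-dipolar cycloaddition of an azimine to an alkyne. The azimine `C/[N:1]=[N+:3](\C)[N-:5]C(=O)OC` is an open chain of three nitrogens, N1, N3 and N5. N5 carries a methoxycarbonyl group and the formal negative charge. N3, the central nitrogen, carries a methyl group and the formal positive charge. N1 carries the second methyl group and is drawn with a double bond to N3, while N3-N5 is drawn as a single bond. The alkyne `[CH:7]#[C:9]c1ccco1` is a furan ring with an ethynyl group on a ring carbon next to the ring oxygen. C9 is the alkyne carbon bonded to that furan carbon. C7 is the other alkyne carbon, and it bears one hydrogen. The product `COC(=O)[N:5]1[CH:7]=[C:9](c2ccco2)[N:1](C)[N:3]1C` is a five-membered ring of three nitrogens and two carbons, running N5, N3, N1, C9, C7 and closing back to N5. Two bonds are new on the product side: N1-C9 joins the methyl-bearing end nitrogen to the furan-bearing carbon, and N5-C7 joins the nitrogen with the methoxycarbonyl group to the hydrogen-bearing carbon. The formal charges on N5 and N3 are gone in the product as drawn. N1-N3 drops to a single bond. C9-C7, a triple bond in the alkyne, is a double bond in the ring.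

Electronic energies in the gas phase are used throughout; the geometries come from B3LYP-D3(BJ)/def2-SVP and stay the same at both levels; each reaction energy is taken between the separate, relaxed molecules of the two sides. The reaction energy of this step is -67.0 kcal/mol at B3LYP-D3(BJ)/def2-SVP, -57.5 kcal/mol at B3LYP-D3(BJ)/def2-TZVP; that is a shift of +9.5 kcal/mol. Within the class, over 413 counted steps, shifts run from +7.8 kcal/mol to +11.4 kcal/mol in eight cases of ten, with a median of +9.5 kcal/mol; among those counted, this step lies inside that span. Given a further step of the class, the class's rule gives its reaction energy at B3LYP-D3(BJ)/def2-TZVP as the one at B3LYP-D3(BJ)/def2-SVP plus 9.5 kcal/mol, give or take 1.9 kcal/mol, that span's farthest reach from its median; what the margin covers is the shift's spread among the counted steps, not the error of either level. On this step -67.0 kcal/mol plus 9.5 kcal/mol gives -57.5 kcal/mol, which is the value computed at B3LYP-D3(BJ)/def2-TZVP to the tenth.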